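The question: which bonds are made and which are lost in the step `CS[B:1](SC)[CH2:5][C:9](C)=[O:8]>>CS[B:1](SC)[O:8][C:9](C)=[CH2:5]`, and what is each molecule on either side of the arrow? B1 carries two methylthio groups, and on the left it is bonded to C5, a methylene carbon. Next to C5 stands C9, a carbonyl carbon that bears a methyl group and is double-bonded to O8. The step drawn here, read from left to right, is a 1,3-shift of boron from carbon to oxygen in an alpha-boryl ketone. The reactant is a ketone carrying the boryl group on C5. The product is a boron enolate: O8 links B1 to C9, and C5 is a methylene end. On the product side, B1-O8 is the new bond and B1-C5 is gone. C9-O8 drops to a single bond, and C5-C9 rises to a double bond. Both levels are run on one set of geometries, from B3LYP-D3(BJ)/def2-SVP; the energies are electronic, in the gas phase; a reaction energy is the difference between the reactant and the product, each at its lowest located minimum. This step's reaction energy reads -10.4 kcal/mol at M06-2X/def2-TZVP and -7.9 kcal/mol at ωB97M-V/def2-TZVP: a shift of +2.5 kcal/mol. In this class, with 68 steps counted, the same change of level shifts the reaction energy by +2.8 kcal/mol in the median, by +2.5 kcal/mol to +3.6 kcal/mol in eight of ten; this step, one of those counted, lies at the lower end of that span. Given a further step of the class, add 2.8 kcal/mol to its reaction energy at M06-2X/def2-TZVP to estimate the one at ωB97M-V/def2-TZVP; 0.8 kcal/mol is the margin, that span's farthest reach from its median; the margin is on the shift between the two levels alone, not on how accurate either level is. This step by the rule: -10.4 kcal/mol plus 2.8 kcal/mol comes to -7.6 kcal/mol; at ωB97M-V/def2-TZVP the calculation gives -7.9 kcal/mol; the two values lie 0.3 kcal/mol apart, inside the margin.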